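Question: for the endo addition `Cl[C:1]([CH:8]=[CH2:6])=[CH2:2].O=C1C=CC(=O)[CH:5]=[C:3]1Cl>>O=C1C=CC(=O)[C@@H:5]2[CH2:2][C:1](Cl)=[CH:8][CH2:6][C@:3]12Cl`, how high is the barrier, what are the two new carbon-carbon distances at the saddle point, and where along the path does that saddle point lie?

The forecaster thought at once of a single ring-forming event between a four-carbon chain and one double bond of a six-membered ring. To fix the names, partner A is `[CH2:6]=[CH:8][C:1](=[CH2:2])Cl`, which bears C1, C2, C6 and C8, and partner B is `O=C1C=CC(=O)[C:3](Cl)=[CH:5]1`, which bears C3 and C5. As drawn, C6-C3 forms and C2-C5 forms. C6-C8 drops to a single bond, C1-C2 drops to a single bond and C3-C5 drops to a single bond. C8-C1 rises to a double bond. In the product C3 still carries its chlorine atom and C5 its hydrogen atom, and these two atoms are shared by both rings.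

The forecaster reasoned from the substituents on the two ring atoms. It reasoned that C5 bears only a hydrogen atom, whereas it pictured C3 as a carbon with a chlorine atom and a carbonyl neighbour that would end up with four non-hydrogen substituents. The forecaster argued that positive character would be poorly tolerated on a carbon next to chlorine. It expected the contact at C5 to be the tighter of the two and the contact at C3 to stay considerably longer. The forecaster thought that the chlorine atom on C1 would push the chain's larger orbital weight to the remote end (probably a mistake, as such a chlorine usually puts the larger HOMO weight on the near end, C2), but it judged that the polarisation of the ring partner should decide the matter.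

On the barrier, the forecaster argued that the ring partner should accept electrons readily and that its chlorine atom would help with that. It thought that this would offset a mild deactivation of the chain by its own chlorine atom. The forecaster reasoned that the electronic climb should be small and that the cost of joining two free molecules into one arrangement would come on top of it. With one contact advanced and the other still long, the forecaster concluded that the saddle point would stand in the middle of the path.

Now the calculation, beginning with geometry. In the optimised saddle point the reacting atoms form a ring of six atoms, and the contact at the chlorine-bearing ring carbon shows a C6-C3 distance of 2.40 Å at the transition state. On that distance, the forecast of 2.45 Å for C6-C3 was 0.05 Å too long, which counts as a hit. The other contact, at the ring carbon with the hydrogen atom, appears with a C2-C5 distance of 2.08 Å. The forecast of 2.15 Å for C2-C5 was 0.07 Å too long, which counts as a hit.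

How far have the bonds come at this geometry? A word on the measures is needed: the charges are IAO charges and the bond orders are of Wiberg's kind, in the IAO basis, at B3LYP-D3(BJ)/def2-SVP. By these measures C6-C3 stands at 26% of its change in bond order at the transition state, and C2-C5 stands at 46% of its change in bond order. The saddle point also has C8-C1 with a bond order of 1.35. For the pair of new bonds, on average the two forming bonds stand at 36% of their change in bond order. Regarding the place of the saddle point on the path, the blind forecast that the transition state would be central does not hold: this is an early transition state.

Where does the electron density go meanwhile? The computed answer is that partner A has given up 0.18 e of charge at the transition state. The frontier orbitals can be set beside this: the gap from the HOMO of partner B to the LUMO of partner A at B3LYP-D3(BJ)/def2-SVP, 6.5 eV, is larger than the gap from the HOMO of partner A to the LUMO of partner B at B3LYP-D3(BJ)/def2-SVP, 2.9 eV.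

The energies remain, and their convention comes before them: what follows is free energy (harmonic, 1 atm) at ωB97X-D/def2-SVP on geometries from B3LYP-D3(BJ)/def2-SVP in the gas phase wherever nothing else is named, with each barrier counted from the separated molecules. Shaping the two molecules for the encounter has a price, and the electronic distortion energy of partner B at B3LYP-D3(BJ)/def2-SVP in the gas phase, 11.8 kcal/mol, is smaller than that of partner A, 21.0 kcal/mol. Against this price stands an electronic interaction energy of -25.3 kcal/mol between the two distorted partners at the transition state at B3LYP-D3(BJ)/def2-SVP in the gas phase. The result of that analysis is a barrier of 7.6 kcal/mol in electronic energy above the separated molecules at B3LYP-D3(BJ)/def2-SVP in the gas phase. Across the whole reaction the calculation finds a -33.6 kcal/mol reaction energy in free energy (harmonic, 1 atm) between the separate, relaxed molecules of the two sides at ωB97X-D/def2-SVP//B3LYP-D3(BJ)/def2-SVP in the gas phase. The climb that the question asks about comes out as a barrier of 27.4 kcal/mol in free energy (harmonic, 1 atm) above the separated molecules at ωB97X-D/def2-SVP//B3LYP-D3(BJ)/def2-SVP in the gas phase. As to its height, the blind forecast of 24.0 kcal/mol for the barrier in free energy (harmonic, 1 atm) above the separated molecules at ωB97X-D/def2-SVP//B3LYP-D3(BJ)/def2-SVP in the gas phase was 3.4 kcal/mol too low. With the geometries unchanged, a better level, ωB97M-V/def2-TZVP, gives this step a reaction energy of -27.2 kcal/mol in free energy.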